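What can be read off the structures before any number is asked for? The reactant is `NO[C:5](N)=[C:4]([NH2:3])[NH2:7]`. C4 and C5 are joined by a double bond. C4 bears two amino groups, those of N3 and N7. C5 bears a further amino group and an oxygen that carries a nitrogen of its own. The product is `NO[C:5](N)([C-:4]=[NH2+:3])[NH2:7]`. In it N7 sits on C5, which is now drawn with four single bonds, while C4 keeps only N3 and C5 as neighbours, is now joined to N3 by a double bond, and is drawn with a negative formal charge beside a positive one on N3. So C5-N7 forms and C4-N7 breaks. The three reacting atoms C4, C5 and N7 make a ring of three at the transition state.

What would one expect from this alone? The forecaster reasoned that the lone pair on the migrating nitrogen could bridge the two carbons. It reasoned that the old bond would lengthen and the new one shorten in a single continuous motion, so that the two bonds would change together. The forecaster thought the substituents on C5 would make that carbon reluctant to take on another nitrogen, and it reasoned that this would push the transition state toward the product side. The forecaster judged the product to lie above the reactant in energy, and it concluded that the transition state would be late. It expected the barrier to reflect the loss of conjugation and a carbene-like centre. The path, it thought, would run in one stage through one transition state.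

Each of these points needs a number, and a number needs its convention. For all that comes next, energies are given in electronic energy at B3LYP-D3(BJ)/def2-SVP in the gas phase, unless something else is named, and a barrier is counted from the minimum at the reactant end of the path. For the bonds, the bond orders are of Wiberg's kind, in the IAO basis.

Where is the top of the path, and where does N7 stand between its two carbons there? The calculation gives the answer at one point: 35% into the stretch of the path in which the bonds change, the electronic energy at B3LYP-D3(BJ)/def2-SVP in the gas phase stands at 57.7 kcal/mol above the minimum at the reactant end of the path; C5-N7 is 1.76 Å long (bond order 0.52), C4-N7 is 1.55 Å long (0.81). On the position of the transition state: the blind forecast that the transition state would be late does not hold: judged by how far the bond changes have come, the transition state is early.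

How high is that top when stated as a barrier? The calculation gives a barrier in electronic energy above the minimum at the reactant end of the path at B3LYP-D3(BJ)/def2-SVP in the gas phase that comes to 57.7 kcal/mol. A second level on the same geometry gives a barrier in electronic energy above the minimum at the reactant end of the path at ωB97M-V/def2-TZVP//B3LYP-D3(BJ)/def2-SVP in the gas phase that comes to 55.5 kcal/mol. On the height: the blind forecast of 52.0 kcal/mol for the barrier in electronic energy above the minimum at the reactant end of the path at B3LYP-D3(BJ)/def2-SVP in the gas phase was 5.7 kcal/mol too low.

Do the two bonds to N7 change as one? What has to be known is where each bond passes the middle of its own change. By the calculation, C5-N7 reaches half of its change at 36% of the stretch of the path in which the bonds change, and C4-N7 reaches half of its change at 53% of that stretch. On the sequence: the blind forecast that the two bonds would change together along the path has the numbers leaning against it: they put C5-N7 ahead, though not by enough on every measure for a firm call.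

Is there any stop on the way? On the shape of the path: the forecast that the path would run in one stage holds: the path has a single stage.

What remains to look at is the product end, where N7 belongs to C5 and the question is how much contact with C4 is left. By the calculation, 100% into the stretch of the path in which the bonds change, the electronic energy at B3LYP-D3(BJ)/def2-SVP in the gas phase stands at 33.7 kcal/mol above the minimum at the reactant end of the path; C5-N7 is 1.46 Å long (bond order 0.98), C4-N7 is 2.36 Å long (0.07).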